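`CO[c:3]1o[cH:6][cH:1][cH:2]1.O=[N+]([O-])[CH:7]=[CH2:5]`

Student: How far does the barrier of this cycloaddition depend on the level at which it is evaluated?

Tutor: Start with the ring of atoms in which the bonds change. At the saddle point the reacting atoms C3, C2, C1, C6, C5 and C7 form a ring of six atoms, and the approach is endo. Four of these atoms belong to the furan `CO[c:3]1o[cH:6][cH:1][cH:2]1`, where C3 carries the methoxy group and C6 stands on the other side of the ring oxygen. The remaining two belong to the nitroalkene `O=[N+]([O-])[CH:7]=[CH2:5]`, where C7 carries the nitro group and C5 is the methylene end.

Now read the changes off the drawings. C3-C7 forms, and C6-C5 forms. C3-C2 drops to a single bond, and C1-C6 drops to a single bond. C2-C1 rises to a double bond. C7-C5 drops to a single bond. The result is the oxygen-bridged bicycle `CO[C@:3]12O[C@H:6]([CH:1]=[CH:2]1)[CH2:5][C@@H:7]2[N+](=O)[O-]`, with the methoxy group on the bridgehead C3 and the nitro group on the neighbouring C7.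

The saddle point and the minima on both sides were optimised at B3LYP-D3(BJ)/def2-SVP in the gas phase. Every other level named below is a single point on those geometries. That leaves your question in two parts. What does each change of level do to the barrier? And how high is the barrier at each level?

A convention comes before any energy: energies are given in electronic energy at B3LYP-D3(BJ)/def2-SVP in the gas phase, unless something else is named, and a barrier is counted from the separated molecules.

Take the shifts in order, beginning with the same functional and another basis set. In the calculation, going from B3LYP-D3(BJ)/def2-SVP to B3LYP-D3(BJ)/def2-TZVP//B3LYP-D3(BJ)/def2-SVP, in electronic energy in the gas phase, raises the barrier, counted from the separated molecules, by 4.0 kcal/mol. Next comes a different functional with its own basis set: going from B3LYP-D3(BJ)/def2-SVP to M06-2X/6-311+G(d,p)//B3LYP-D3(BJ)/def2-SVP, in electronic energy in the gas phase, raises the barrier, counted from the separated molecules, by 3.0 kcal/mol. For the third change of level, going from B3LYP-D3(BJ)/def2-SVP to PBE0-D3(BJ)/def2-TZVP//B3LYP-D3(BJ)/def2-SVP, in electronic energy in the gas phase, moves the barrier, counted from the separated molecules, by 0.8 kcal/mol, which counts as about the same.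

With the shifts told, here are the heights themselves, in the same order of levels: on the geometries optimised at B3LYP-D3(BJ)/def2-SVP, the saddle point's and those of the minima on both sides, the barrier in electronic energy above the separated molecules in the gas phase comes to 3.0 kcal/mol at B3LYP-D3(BJ)/def2-SVP, 7.0 kcal/mol at B3LYP-D3(BJ)/def2-TZVP, 6.0 kcal/mol at M06-2X/6-311+G(d,p) and 3.8 kcal/mol at PBE0-D3(BJ)/def2-TZVP.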